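The ring of `O=[C:1]1[CH2:7][C@@:5](c2ccco2)(C(F)(F)F)[O:8]1` has four atoms: C1, C7, C5 and O8. C5 carries a furan ring and a trifluoromethyl group. C7 is a methylene between C5 and the carbonyl carbon C1, and O8 links C1 back to C5.

The step as drawn is `O=[C:1]1[CH2:7][C@@:5](c2ccco2)(C(F)(F)F)[O:8]1>>O=[C:1]=[CH2:7].FC(F)(F)[C:5](c1ccco1)=[O:8]`. Here C7-C5 and O8-C1 break, and C7-C1 and C5-O8 each rise to a double bond.

As drawn, from left to right, this step is a [2+2] cycloreversion of a beta-lactone to a ketene and a carbonyl compound.

What should the groups on C5 do? From the structures one would expect the ring to force the two breaking bonds to cleave in a tight transition state. The forecaster pictured charge separation there, with positive character at C5 and O8. The furan ring should help that positive character, and the trifluoromethyl group should work against it. The forecaster concluded that the two groups would roughly offset each other. The barrier should stay near that of a plain four-membered lactone, perhaps slightly lowered by donation from the furan ring.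

And the energy of the step? The forecaster judged the cumulated double bond of the ketene a poor energy sink. The carbonyl next to the trifluoromethyl group should be destabilized, and conjugation with the furan ring should only partly compensate. The step should therefore be clearly uphill electronically.

How high is the barrier? Energies are given in electronic energy at ωB97M-V/def2-TZVP//B3LYP-D3(BJ)/def2-SVP in the gas phase, unless something else is named, and a barrier is counted from the reactant at its lowest located minimum. The calculation gives a barrier of 58.8 kcal/mol in electronic energy above the reactant at its lowest located minimum at ωB97M-V/def2-TZVP//B3LYP-D3(BJ)/def2-SVP in the gas phase. The blind forecast of 48.0 kcal/mol for the barrier in electronic energy above the reactant at its lowest located minimum at ωB97M-V/def2-TZVP//B3LYP-D3(BJ)/def2-SVP in the gas phase came out 10.8 kcal/mol too low.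

What happens to this number as the kind of energy changes? The first correction to the bare electronic energy is the zero-point term.

Next comes a barrier of 56.0 kcal/mol in electronic energy with zero-point energy above the reactant at its lowest located minimum at ωB97M-V/def2-TZVP//B3LYP-D3(BJ)/def2-SVP in the gas phase.

The enthalpy of activation is the difference in enthalpy between the saddle point and the reactant, the heat taken up on reaching the saddle point at constant pressure. For this quantity the step shows a barrier of 56.4 kcal/mol in enthalpy above the reactant at its lowest located minimum at ωB97M-V/def2-TZVP//B3LYP-D3(BJ)/def2-SVP in the gas phase.

The harmonic treatment yields a barrier of 56.0 kcal/mol in free energy (harmonic, 1 atm) above the reactant at its lowest located minimum at ωB97M-V/def2-TZVP//B3LYP-D3(BJ)/def2-SVP in the gas phase. With the low modes after Grimme, the same saddle point has a barrier of 55.7 kcal/mol in free energy (low modes after Grimme, 1 atm) above the reactant at its lowest located minimum at ωB97M-V/def2-TZVP//B3LYP-D3(BJ)/def2-SVP in the gas phase. For the other standard state, the two figures are a barrier of 56.0 kcal/mol in free energy (harmonic, 1 M) above the reactant at its lowest located minimum at ωB97M-V/def2-TZVP//B3LYP-D3(BJ)/def2-SVP in the gas phase and a barrier of 55.7 kcal/mol in free energy (low modes after Grimme, 1 M) above the reactant at its lowest located minimum at ωB97M-V/def2-TZVP//B3LYP-D3(BJ)/def2-SVP in the gas phase.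

Where does the count begin? The path has a minimum of its own at its reactant end. That start carries a barrier of 58.4 kcal/mol in electronic energy above the minimum at the reactant end of the path at ωB97M-V/def2-TZVP//B3LYP-D3(BJ)/def2-SVP in the gas phase.

Where does the step lead? It ends with a reaction energy in electronic energy between the minima at the two ends of the path at ωB97M-V/def2-TZVP//B3LYP-D3(BJ)/def2-SVP in the gas phase that comes to 26.8 kcal/mol. Beside it stands a reaction energy in electronic energy between the minima at the two ends of the path at B3LYP-D3(BJ)/def2-SVP in the gas phase that comes to 22.5 kcal/mol. The last figure is a reaction energy in electronic energy between the separate, relaxed molecules of the two sides at ωB97M-V/def2-TZVP//B3LYP-D3(BJ)/def2-SVP in the gas phase that comes to 31.1 kcal/mol. The blind forecast of 28.0 kcal/mol for the reaction energy in electronic energy between the separate, relaxed molecules of the two sides at ωB97M-V/def2-TZVP//B3LYP-D3(BJ)/def2-SVP in the gas phase came out 3.1 kcal/mol too low.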